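Start with the groups on the reacting atoms in `[CH:9]#[N+:1][S-:3].FC(F)(F)[C:6]#[N:7]>>FC(F)(F)[c:6]1[s:3][n:1][cH:9][n:7]1`. C9 carries one hydrogen and is triply bonded to N1, and N1 holds S3 as its other neighbour; C6 carries the trifluoromethyl group and is triply bonded to N7. The step drawn here, read from left to right, is a 1,3-dipolar cycloaddition of a nitrile sulfide to a nitrile. Left side, two molecules: the nitrile sulfide, with a formal plus charge on N1 and a formal minus charge on S3, and the nitrile, which is trifluoroacetonitrile. New on the product side are C9-N7 and S3-C6, each joining an atom of one reactant to an atom of the other. C9-N1 and N7-C6, both drawn triple on the left, are no longer triple on the right. The right side is one molecule, a thiadiazole: a formally neutral five-membered ring running S3, N1, C9, N7, C6.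

The comparison is of electronic energies in the gas phase; by reaction energy is meant the difference between the separate, relaxed molecules of the two sides; both levels are run on one set of geometries, from B3LYP-D3(BJ)/def2-SVP. From B3LYP-D3(BJ)/def2-SVP to B3LYP-D3(BJ)/def2-TZVP this step's reaction energy goes from -61.6 kcal/mol to -59.9 kcal/mol; the shift is +1.7 kcal/mol. Over 61 counted steps of this class, shifts run from +2.6 kcal/mol to +4.0 kcal/mol in eight cases of ten, with a median of +3.3 kcal/mol; among those counted, this step lies under that span. For a further step of this class, the reaction energy at B3LYP-D3(BJ)/def2-TZVP is estimated as the one at B3LYP-D3(BJ)/def2-SVP plus 3.3 kcal/mol, give or take 0.7 kcal/mol, as far as that span reaches from the median; the margin tells how well the one level can stand in for the other in this class, not how accurate either is. Worked on this step, -61.6 kcal/mol plus 3.3 kcal/mol makes -58.3 kcal/mol, where B3LYP-D3(BJ)/def2-TZVP gives -59.9 kcal/mol; the difference, 1.6 kcal/mol, is outside the margin.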